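What could the forecaster see? Only the drawn structures, the list of bonds that change, and the question. It saw no energy and no length. I start from the same place.

The reactant is `C[C@@H:8]1[N:3]=[NH+:7][CH-:1]O1`. It is a five-membered ring. C8 bears a methyl group and H8. An oxygen joins C8 to C1. C1 is drawn with a negative formal charge, and its neighbour N7 with a positive one. N7 is drawn with a double bond to N3, and N3 leads back to C8. The product is `C[C:8]1=[N:3][NH:7][CH2:1]O1`, drawn with no formal charges. What must happen? C8-H8 breaks. C1-H8 forms. The hydrogen crosses from one carbon to the other, past the oxygen between them. The reacting atoms form a ring of four atoms at the transition state.

Now the forecast. The forecaster reasoned that the step wipes out a charge separation and builds an ordinary carbon-nitrogen double bond, so it should be strongly downhill. The forecaster concluded that the transition state would therefore be early. It expected the breaking bond to be only a little stretched there, and it expected the forming bond to be still long. The forecaster pictured H8 as moving like a proton, with the carbanion carbon expected to act as a strong internal base. The forecaster thought that the tight bridging geometry would be the main obstacle. The forecaster judged that this obstacle would keep the barrier from being tiny, while the downhill push and the basic carbon should keep it below what hydrogen shifts in neutral molecules cost.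

I go to the geometry. The start of the path has C8-H8 at 1.12 Å at the reactant end of the path. The saddle point has C8-H8 at 1.49 Å at the transition state. The forecast of 1.27 Å for C8-H8 was 0.22 Å too short.

Then the other bond to hydrogen. The optimised saddle point shows C1-H8 at 1.62 Å. For this distance, the forecast of 1.45 Å for C1-H8 was 0.17 Å too short.

Next, the height. I fix the convention: what follows is electronic energy at ωB97M-V/def2-TZVP on geometries from B3LYP-D3(BJ)/def2-SVP in the gas phase wherever nothing else is named, with each barrier counted from the minimum at the reactant end of the path. The climb comes out as a barrier in electronic energy above the minimum at the reactant end of the path at ωB97M-V/def2-TZVP//B3LYP-D3(BJ)/def2-SVP in the gas phase that comes to 31.2 kcal/mol. On the height, the blind forecast of 24.0 kcal/mol for the barrier in electronic energy above the minimum at the reactant end of the path at ωB97M-V/def2-TZVP//B3LYP-D3(BJ)/def2-SVP in the gas phase was 7.2 kcal/mol too low.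

What lies on the far side? The calculation finds a reaction energy of -33.4 kcal/mol in electronic energy between the minima at the two ends of the path at ωB97M-V/def2-TZVP//B3LYP-D3(BJ)/def2-SVP in the gas phase.

How far have the bonds come at the top? A word on definitions: charges are IAO charges and bond orders are Wiberg bond orders in the IAO basis, at B3LYP-D3(BJ)/def2-SVP. In the calculation, C8-H8 has made 49% of its change in bond order at the transition state. Likewise, C1-H8 has made 41% of its change in bond order. I also note that on average the two forming and breaking bonds stand at 45% of their change in bond order. As to where the saddle point lies, the blind forecast that the transition state would be early does not hold: the saddle point is central.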